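A: The step is `O=[N+]([O-])[C:4](CCC/[CH:5]=[CH:7]/[CH:2]=[CH2:6])=[CH2:8]>>O=[N+]([O-])[C@:4]12CCC[C@@H:5]1[CH:7]=[CH:2][CH2:6][CH2:8]2`: C6-C8 forms and C5-C4 forms, and no atom leaves.

B: Which bonds change besides those two?

A: C8-C4 drops to a single bond. C7-C5 drops to a single bond, C6-C2 drops to a single bond, and C2-C7 rises to a double bond.

B: Read me the reactant, then. How do C5, C7, C2 and C6 stand to each other?

A: They form a chain: C5 is double-bonded to C7, C7 is singly bonded to C2, and C2 is double-bonded to C6. That is a diene, with C6 as a methylene end and C5 carrying the tether.

B: And the other double bond?

A: It joins C4 and C8. C8 is a methylene end, and C4 bears the nitro group and the tether.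

B: How long is that tether?

A: Three methylene groups run from C4 to C5. One molecule holds both reacting parts, so this is an intramolecular cycloaddition.

B: Who meets whom?

A: The two methylene ends, C6 and C8, meet in C6-C8. The two carbons that carry the tether, C5 and C4, meet in C5-C4.

B: What does that build?

A: Count round the product. C4, C5, C7, C2, C6 and C8 make a ring of six carbons, with its one double bond between C7 and C2. C4, C5 and the three methylene carbons make a ring of five.

B: So the two rings share C5-C4?

A: Yes, they are fused at that bond. As drawn, C4 carries no hydrogen and C5 carries one. The reactant has three carbon-carbon double bonds and the product has one.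

B: Does the nitro group change any bond?

A: No, its nitrogen and both oxygens are bonded the same way on both sides, and no hydrogen moves.

B: How high is the pass to that product?

A: Energies are electronic, at B3LYP-D3(BJ)/def2-SVP; the barrier is counted from the minimum at the reactant end of the path; each number in a solvent rests on single points at the gas-phase geometries and is set against the gas phase; 0.5 kcal/mol or less counts as about the same. The calculation finds a barrier of 14.3 kcal/mol in the gas phase.

B: The conductor-like model lowers the barrier by 1.1 kcal/mol in acetonitrile and lowers it by 0.5 kcal/mol in toluene: the second counts as about the same as in the gas phase.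

A: SMD lowers the barrier by 1.4 kcal/mol in acetonitrile and lowers it by 0.5 kcal/mol in toluene: the second counts as about the same as in the gas phase.

B: Which of the two continuum models is used, the conductor-like one or SMD, moves the barrier by no more than 0.5 kcal/mol for either solvent.

A: The charges are IAO charges.

B: The labelled atoms are C2, C4, C5, C6, C7 and C8: C6-C8 forms, C5-C4 forms, C2-C7 rises to a double bond, C6-C2 drops to a single bond, C7-C5 drops to a single bond and C8-C4 drops to a single bond.

A: The labelled atoms bear 0.11 e less charge, whatever its sign, at the transition state than at the reactant end of the path.

B: Take the 7,221 steps computed alike whose labelled atoms bear over 0.10 e less charge, signs aside, at the transition state: in every 100 of them acetonitrile in the conductor-like model lowers the barrier in 31, leaves it about the same in 37 and raises it in 32; this step is among the 31 with the lower barrier; in SMD acetonitrile lowers this step's barrier.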